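Question: for the fragmentation `C1N[C@:9]1([CH3:3])[CH2:6][C:8]#[CH:4]>>C1N[C:9]1=[CH2:3].[CH2:4]=[C:8]=[CH2:6]`, name the bonds that change and follow them along the reaction path from the reactant end to the product end.

Answer. The bonds change in a ring of six atoms, which runs H3, C3, C9, C6, C8, C4 and back to H3. In the reactant `C1N[C@:9]1([CH3:3])[CH2:6][C:8]#[CH:4]` the ring carbon C9 of the three-membered nitrogen ring carries two side groups. One is the methyl group, whose carbon is C3 and one of whose hydrogens is H3. The other is the chain that starts at the methylene carbon C6 and goes on through the triple bond between C8 and the terminal carbon C4. The products are `C1N[C:9]1=[CH2:3]` and `[CH2:4]=[C:8]=[CH2:6]`. Reading reactant against products gives the list of changes. C4-H3 forms. C3-H3 breaks. C9-C6 breaks, and with it the molecule parts into two fragments. C3-C9 rises to a double bond, C6-C8 rises to a double bond, and C8-C4 drops to a double bond. The three-membered ring itself stays closed in the product that keeps C9.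

Three questions are open. Do the bonds change in a single sweep or in separate phases? Where on the path does the transition state lie? How high is the barrier?

Two conventions are needed for the walk along the path. For the bonds, by bond order is meant the Wiberg bond order in the IAO basis, by charge the IAO charge. For the energies, energies are given in electronic energy at B3LYP-D3(BJ)/def2-SVP in the gas phase, unless something else is named, and a barrier is counted from the minimum at the reactant end of the path.

The walk starts at the reactant end, where the things to look at are the distance from H3 to the terminal carbon of the alkyne and the bond that holds the chain on the ring. The calculation gives that at 2% of the stretch of the path in which the bonds change the electronic energy at B3LYP-D3(BJ)/def2-SVP in the gas phase is 23.6 kcal/mol above the minimum at the reactant end of the path, with C4-H3 at 1.92 Å (bond order 0.04), C3-H3 at 1.10 Å (0.91), C9-C6 at 1.71 Å (0.89).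

On the manner of the change, the calculation finds that along the path the bonds change in one stage. The midpoints of the three bonds locate this: C4-H3 is half changed at 50% of the stretch of the path in which the bonds change, C3-H3 is half changed at 49% of that stretch, and C9-C6 is half changed at 49% of that stretch.

Next comes the saddle point. According to the calculation, the transition state comes at 54% of that stretch, and judged by how far the bond changes have come, the transition state is late. For the hydrogen in transit between its two carbons, C3-H3 and C4-H3 are about equally far along at the transition state. For the new bond to hydrogen and the bond that holds the chain on the ring, C4-H3 and C9-C6 are about equally far along at the transition state.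

The height of the saddle point answers the third question. On the path itself the calculation gives a 63.2 kcal/mol barrier in electronic energy above the minimum at the reactant end of the path at B3LYP-D3(BJ)/def2-SVP in the gas phase. A second evaluation on the same geometries gives a 71.9 kcal/mol barrier in electronic energy above the minimum at the reactant end of the path at ωB97M-V/def2-TZVP//B3LYP-D3(BJ)/def2-SVP in the gas phase.

What remains is the product end, where the same three distances are read again. The calculation gives that at 100% of the stretch of the path in which the bonds change the electronic energy at B3LYP-D3(BJ)/def2-SVP in the gas phase is 46.1 kcal/mol above the minimum at the reactant end of the path, with C4-H3 at 1.10 Å (bond order 0.88), C3-H3 at 2.07 Å (0.04), C9-C6 at 2.54 Å (0.05).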